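`C[CH2:9][C@@H:2](CC(F)(F)F)[N+:6](C)(C)[O-:1]`

What has to be known about this step, and in what order? Begin with the drawing. C2 carries N6, the formally positive nitrogen, which bears two methyl groups and the formally negative O1. C2 also carries a hydrogen and a trifluoromethyl group, held apart from it by a methylene group. Its neighbour C9 carries a methyl group and the hydrogen H9. The whole change is drawn as `C[CH2:9][C@@H:2](CC(F)(F)F)[N+:6](C)(C)[O-:1]>>C/[CH:9]=[CH:2]/CC(F)(F)F.C[N:6](C)[OH:1]`.

The step drawn here, read from left to right, is a Cope elimination.

What does the drawing demand? One bond forms, H9-O1. Two break, H9-C9 and C2-N6. C9-C2 rises to a double bond. One molecule goes in and two come out: the alkene `C/[CH:9]=[CH:2]/CC(F)(F)F` and `C[N:6](C)[OH:1]`, in which O1 now carries the former H9. The methylene and trifluoromethyl carbons take part in none of these bond changes as drawn.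

So how high is the barrier, and is that height a single number at all? From which point is it counted? How much of it depends on the level chosen for the energies? A sceptic settles the convention before accepting any value. Here the level is ωB97M-V/def2-TZVP//B3LYP-D3(BJ)/def2-SVP in the gas phase, energies are told in electronic energy and a barrier is measured from the reactant at its lowest located minimum, save where something else is named. On that convention, the step has a barrier that comes to 26.7 kcal/mol in electronic energy above the reactant at its lowest located minimum at ωB97M-V/def2-TZVP//B3LYP-D3(BJ)/def2-SVP in the gas phase.

Is that the only place to start counting? The minimum at the reactant end of the path is a starting point of its own. Counted from there, the step has a barrier that comes to 25.2 kcal/mol in electronic energy above the minimum at the reactant end of the path at ωB97M-V/def2-TZVP//B3LYP-D3(BJ)/def2-SVP in the gas phase.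

Now the question of level. What happens when the structures stay fixed and only the method for the energies changes? Keeping the structures of the saddle point and of the minima on both sides as B3LYP-D3(BJ)/def2-SVP gave them, the barrier in electronic energy above the reactant at its lowest located minimum in the gas phase is 17.3 kcal/mol at B3LYP-D3(BJ)/def2-SVP, 21.2 kcal/mol at PBE0-D3(BJ)/def2-TZVP, 25.4 kcal/mol at ωB97X-D/6-311+G(d,p) and 26.7 kcal/mol at ωB97M-V/def2-TZVP.

How large is each shift against the level that supplied those structures? Set against B3LYP-D3(BJ)/def2-SVP, PBE0-D3(BJ)/def2-TZVP//B3LYP-D3(BJ)/def2-SVP raises the barrier, counted from the reactant at its lowest located minimum, by 3.9 kcal/mol; both barriers are in electronic energy in the gas phase. In the same comparison, set against B3LYP-D3(BJ)/def2-SVP, ωB97X-D/6-311+G(d,p)//B3LYP-D3(BJ)/def2-SVP raises the barrier, counted from the reactant at its lowest located minimum, by 8.1 kcal/mol; both barriers are in electronic energy in the gas phase.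

Where does the step lead? The path shows a -7.6 kcal/mol reaction energy in electronic energy between the minima at the two ends of the path at B3LYP-D3(BJ)/def2-SVP in the gas phase. The same path shows a -4.1 kcal/mol reaction energy in electronic energy between the minima at the two ends of the path at ωB97M-V/def2-TZVP//B3LYP-D3(BJ)/def2-SVP in the gas phase.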